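The bonds to be made and broken are read off the reaction as drawn: `O=[C:1]=[CH:4]/[CH:6]=[C:8](/C(F)(F)F)[CH:2]=[CH2:3]>>O=[C:1]1[CH2:3][CH:2]=[C:8](C(F)(F)F)[CH:6]=[CH:4]1`. The step drawn here, read from left to right, is a six-electron ring closure of a dienylketene to a cyclohexa-2,4-dienone. C1-C3 is the new bond, a single bond joining the ketene carbon C1 to the terminal carbon C3. No bond between two atoms breaks outright; what is gone are three double bonds of the carbon chain. C1-C4 drops to a single bond, C6-C8 drops to a single bond, and C2-C3 drops to a single bond, while C4-C6 rises to a double bond and C8-C2 rises to a double bond. The reactant `[CH2:3]=[CH:2]/[C:8](=[CH:6]\[CH:4]=[C:1]=O)C(F)(F)F` is an open chain of six carbon atoms with a ketene at one end and a vinyl group at the other. In it, C1 is double-bonded to oxygen and to C4 and carries no hydrogen, C3 is a methylene end with two hydrogens, and the trifluoromethyl group stands on C8, the fourth chain carbon counted from C1. The product `O=[C:1]1[CH:4]=[CH:6][C:8](C(F)(F)F)=[CH:2][CH2:3]1` is a ketone with a ring of six carbon atoms. In this ring, C1 is the carbonyl carbon, flanked by C3 and C4, and C3 is a ring methylene between C1 and C2.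
The geometries come from B3LYP-D3(BJ)/def2-SVP and stay the same at both levels; all energies are electronic energies in the gas phase; reaction energies are differences between the reactant and the product, each at its lowest located minimum. At B3LYP-D3(BJ)/def2-SVP this step's reaction energy is -24.9 kcal/mol; at B3LYP-D3(BJ)/def2-TZVP it is -22.6 kcal/mol; the shift is +2.3 kcal/mol. In this class, with 127 steps counted, the median shift is +3.3 kcal/mol, with eight of ten between +2.5 kcal/mol and +4.2 kcal/mol; this step, one of those counted, lies under that span. With a further step of this class in hand, add 3.3 kcal/mol to the value at B3LYP-D3(BJ)/def2-SVP, and the result estimates that step's reaction energy at B3LYP-D3(BJ)/def2-TZVP, allowing 0.9 kcal/mol, that span's farthest reach from its median; the margin is on the shift between the two levels alone, not on how accurate either level is. On this step: -24.9 kcal/mol plus 3.3 kcal/mol gives -21.6 kcal/mol; the value computed at B3LYP-D3(BJ)/def2-TZVP is -22.6 kcal/mol; the difference, 1.0 kcal/mol, is outside the margin.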